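Let us begin with what all four paths share. You start each time from the same two molecules, `N#C[c:2]1[cH:5][cH:7]o[cH:3]1` and `c1coc([CH:6]=[S:9])n1`. Look at the furan ring of the nitrile. The cyano group stands on C2, and C3 and C7 are the two ring carbons bonded to the ring oxygen. Now look at its partner: C6 carries the oxazole ring and is double-bonded to S9. What has to happen? The two ends of that double bond must each find a ring carbon of the furan, and the oxygen ends up as a bridge in a new bicycle. Here is one way of doing it, drawn with its labels: `N#C[c:2]1[cH:5][cH:7]o[cH:3]1.c1coc([CH:6]=[S:9])n1>>N#C[C:2]1=[CH:5][C@@H:7]2O[C@H:3]1[S:9][C@@H:6]2c1ncco1`. In this drawing, C7-C6 and C3-S9 are the two new bonds. C6-S9 drops to a single bond, C2-C3 and C7-C5 each drop to a single bond, and C5-C2 rises to a double bond. On every path the reacting atoms form a ring of six atoms at the transition state.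

Where, then, is the fork? There are two choices. One is the pairing of the atoms: S9 goes to C3 and C6 to C7, or S9 goes to C7 and C6 to C3. The paths of the pairing with S9 on C3 carry the name sulfur near inner substituent, and those with S9 on C7 carry the name sulfur opposite inner substituent. The other choice is between endo and exo. Two choices of two give you four paths and four products. Three questions are open. How far has each new bond come at each transition state? How high is each barrier? And can the calculation separate the paths at all?

You need one convention to follow the bonds: bond orders are Wiberg bond orders in the IAO basis, at B3LYP-D3(BJ)/def2-SVP.

Take the path to `N#C[C:2]1=[CH:5][C@@H:7]2O[C@H:3]1[S:9][C@@H:6]2c1ncco1`. Its saddle point shows lengths of 2.15 Å for C7-C6 and 2.25 Å for C3-S9 at the transition state of the endo sulfur near inner substituent path. There, C7-C6 has made 45% of its change in bond order, and C3-S9 has made 55% of its change in bond order. Heights need a convention too, and you get it once: energies are given in electronic energy at ωB97M-V/def2-TZVP//B3LYP-D3(BJ)/def2-SVP in the gas phase and a barrier is counted from the separated molecules, unless something else is named. This path has a barrier on the endo sulfur near inner substituent path of 8.6 kcal/mol in electronic energy above the separated molecules at ωB97M-V/def2-TZVP//B3LYP-D3(BJ)/def2-SVP in the gas phase.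

Now change the pairing and stay with endo. The product is `N#C[C:2]1=[CH:5][C@@H:7]2O[C@H:3]1[C@H:6](c1ncco1)[S:9]2`, with C3-C6 and C7-S9 as the new bonds. The optimised structure has lengths of 2.08 Å for C3-C6 and 2.37 Å for C7-S9 at the transition state of the endo sulfur opposite inner substituent path. Here, C3-C6 has made 49% of its change in bond order, and C7-S9 has made 46% of its change in bond order. The path comes to a barrier on the endo sulfur opposite inner substituent path of 7.6 kcal/mol in electronic energy above the separated molecules at ωB97M-V/def2-TZVP//B3LYP-D3(BJ)/def2-SVP in the gas phase.

On to exo. The path to `N#C[C:2]1=[CH:5][C@H:7]2O[C@@H:3]1[S:9][C@@H:6]2c1ncco1` makes C7-C6 and C3-S9 once again. Its transition state shows lengths of 2.13 Å for C7-C6 and 2.27 Å for C3-S9 at the transition state of the exo sulfur near inner substituent path. Then, C7-C6 has made 46% of its change in bond order, and C3-S9 has made 54% of its change in bond order. You read off a barrier on the exo sulfur near inner substituent path of 9.4 kcal/mol in electronic energy above the separated molecules at ωB97M-V/def2-TZVP//B3LYP-D3(BJ)/def2-SVP in the gas phase.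

That leaves the path to `N#C[C:2]1=[CH:5][C@@H:7]2O[C@H:3]1[C@@H:6](c1ncco1)[S:9]2`, which makes C3-C6 and C7-S9. In the calculation its saddle point has lengths of 2.05 Å for C3-C6 and 2.39 Å for C7-S9 at the transition state of the exo sulfur opposite inner substituent path. Here, C3-C6 has made 50% of its change in bond order, and C7-S9 has made 45% of its change in bond order. It has a barrier on the exo sulfur opposite inner substituent path of 8.9 kcal/mol in electronic energy above the separated molecules at ωB97M-V/def2-TZVP//B3LYP-D3(BJ)/def2-SVP in the gas phase.

Now put the four side by side, and begin with the two endo paths. What do you find? The barrier in electronic energy above the separated molecules at ωB97M-V/def2-TZVP//B3LYP-D3(BJ)/def2-SVP in the gas phase of the endo sulfur near inner substituent path and that of the endo sulfur opposite inner substituent path lie 0.9 kcal/mol apart, which counts as about the same. The endo sulfur opposite inner substituent path and the endo sulfur near inner substituent path lie too close to name a winner.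

And endo against exo, with the pairing held fixed? The barrier in electronic energy above the separated molecules at ωB97M-V/def2-TZVP//B3LYP-D3(BJ)/def2-SVP in the gas phase on the exo sulfur opposite inner substituent path, 8.9 kcal/mol, is higher than that on the endo sulfur opposite inner substituent path, 7.6 kcal/mol. Across both choices at once, going from the exo sulfur near inner substituent path to the endo sulfur opposite inner substituent path lowers the barrier in electronic energy above the separated molecules at ωB97M-V/def2-TZVP//B3LYP-D3(BJ)/def2-SVP in the gas phase by 1.8 kcal/mol, from 9.4 kcal/mol to 7.6 kcal/mol. What about the two exo paths? The barrier in electronic energy above the separated molecules at ωB97M-V/def2-TZVP//B3LYP-D3(BJ)/def2-SVP in the gas phase on the exo sulfur near inner substituent path, 9.4 kcal/mol, and that on the exo sulfur opposite inner substituent path, 8.9 kcal/mol, are about the same. Over the series as a whole you have a range of 1.8 kcal/mol between the lowest and the highest value of the barrier in electronic energy above the separated molecules at ωB97M-V/def2-TZVP//B3LYP-D3(BJ)/def2-SVP in the gas phase in the series.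

What about the products? In rising order of the reaction energy in electronic energy between the separate, relaxed molecules of the two sides at ωB97M-V/def2-TZVP//B3LYP-D3(BJ)/def2-SVP in the gas phase: the endo sulfur opposite inner substituent path, -14.7 kcal/mol, and the endo sulfur near inner substituent path, -14.6 kcal/mol, and the exo sulfur opposite inner substituent path, -14.4 kcal/mol, and the exo sulfur near inner substituent path, -13.7 kcal/mol, about the same.

Finally, the transition states themselves. Where does each one stand along its path? The transition state is central in all four paths. And what of the two new bonds on the path to the second endo product? At the transition state of the endo sulfur opposite inner substituent path, C3-C6 and C7-S9 are about equally far along.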